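A: The structures come first: `[Br:1][CH2:2]CCC[N:5](Cc1ccc(OCc2cccc(F)c2)cc1)[C@H](C(NC)=O)CO>>C1CC[N+:5](Cc2ccc(cc2)OCc2cc(ccc2)F)([CH2:2]1)[C@H](C(=O)NC)CO.[Br-:1]`. The forecaster thought that a neutral molecule would here become a separated cation and anion, with nothing in the gas phase to ease the growing charges.

B: What is the step, as drawn?

A: The drawing shows a ring closure in which an amine expels bromide from its own chain. N5 carries a chain of four carbons that ends in C2, and Br1 sits on C2. N5-C2 forms and C2-Br1 breaks. In the product, N5 and the four chain carbons make a five-membered ring with a positive charge on N5, and bromide stands apart.

B: What would help the closure, in the forecaster's reckoning?

A: The forecaster argued that a five-membered closure should cost little entropy. It reasoned that bromide would leave readily from a primary carbon. It thought that the nitrogen should be fairly nucleophilic.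

B: And what did it weigh most?

A: The forecaster judged that the hydroxyl group and the amide hydrogen would help most, through weak contacts to the departing bromide.

B: What would count against?

A: It mistakenly thought that the short tether should prevent a collinear approach, though a chain of this length allows a nearly collinear backside attack. The forecaster reasoned that the neighbouring amide would weaken the nitrogen as a donor a little, and that the reactant might enjoy internal contacts of its own.

B: And the geometry at the saddle point?

A: The forecaster expected the bromide to have to leave substantially before the charges found any stabilisation in the gas phase. It concluded that the carbon-bromine bond should be strongly stretched, and that the forming nitrogen-carbon bond should remain clearly longer than a finished bond.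

B: What setting do the calculated values belong to?

A: The origin of the coordinates and energies is OrbMol v2, which is a neural network potential. Barriers start from the path's first minimum, as gas-phase free energy (298 K and 1 atm, low modes treated after Grimme).

B: How does the step balance?

A: The calculation puts it at a 9.1 kcal/mol reaction energy between the minima at either end, where the products lie together as an ion pair.

B: And the climb?

A: The step carries a barrier of 25.4 kcal/mol. The blind forecast of 22.0 kcal/mol for the barrier lies 3.4 kcal/mol under the calculated value. The path started from a single starting conformer.

B: What of the two changing bonds?

A: GFN2-xTB provided the Wiberg bond orders. The saddle point carries an N5-C2 bond order of 0.31 at the saddle and a C2-Br1 bond order of 0.55.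

B: Which lengths go with those?

A: The reactant has C2-Br1 at 1.96 Å at the path's reactant end. The optimised saddle point shows a C2-Br1 distance of 2.49 Å at the saddle point. The forecast of 2.60 Å for C2-Br1 is 0.11 Å longer than the calculated value.

B: And the new bond?

A: The product shows an N5-C2 distance of 1.53 Å at the path's product end, and the saddle point shows N5-C2 measuring 2.09 Å at the transition state. The guess of 2.08 Å for N5-C2 is 0.01 Å shorter than the calculated value. The potential stands in for ωB97M-V/def2-TZVPD. The reaction energy is uphill only because nothing solvates the ions in the gas phase: in a polar solvent such a ring closure runs downhill, to the ammonium salt.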